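In `[O-:8][c:4]1n(c2ncnc(c2n1)N)CCCN1CCN(CC1)CC.C[CH2:3][Br:2]>>C1CN(CCN1CC)CCCn1[c:4]([O:8][CH2:3]C)nc2c1ncnc2N.[Br-:2]` the bond O8-C3 has to form and the bond C3-Br2 has to break. In kind, the step is a substitution of halide by an aryloxide. In the substrate, O8 bears the formal negative charge and is bonded to C4 of the fused ring system, while the bromoethane has its methylene carbon, C3, bonded to Br2. In the products, O8 carries the ethyl group through C3, and Br2 stands alone as the bromide anion. How high does the saddle point between these two sides lie? Does its height stay one number when the kind of energy changes, and when the zero of the count changes? The origin of both energies and geometries is OrbMol v2, which is a neural network potential. Throughout, barriers start from the isolated molecules, in gas-phase electronic energy, unless said otherwise. The saddle point of this step carries an 8.5 kcal/mol barrier, in electronic energy, above the isolated molecules. The next kind of energy available here is free energy, with low modes after Grimme. In the treatment of low modes after Grimme, the entropy of each vibration lies between that of a harmonic oscillator and that of a free rotor, closer to the rotor the softer the vibration, while zero-point energy and enthalpy stay harmonic. For this step, the barrier from the separate molecules grows by 12.3 kcal/mol once free energy (Grimme's treatment of low modes, at 298 K and 1 atm) takes the place of electronic energy. The saddle point then carries a 20.8 kcal/mol barrier, in free energy, above the separate molecules. What of the zero itself? Two molecules offer two choices: the partners apart, or the pair of them taken as one species. Here the electronic barrier is 12.4 kcal/mol higher from the two partners' complex than from the isolated molecules. The calculation places the saddle point at a 20.9 kcal/mol barrier, in electronic energy, above the complex of both partners. In free energy, the same saddle point carries a 20.7 kcal/mol barrier, in free energy, above the complex of both partners. The barrier rests on a single initial conformer. The potential imitates ωB97M-V with def2-TZVPD.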